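A: `O=[CH:4][NH:6][CH3:12]`, then `OC[CH2:7][O:8][CH2:5][CH3:2]`: these are the starting molecules of the first reaction and of the second reaction.
B: Take them in that order. What is the first molecule, group by group?
A: A formamide with a methyl group on nitrogen. C4 is the formyl carbon: it is doubly bonded to an unlabelled oxygen and carries one hydrogen. N6 is bonded to C4 and to the methyl carbon C12, and it bears one hydrogen of its own. H12 is one of the three hydrogens on C12.
B: And where does it go?
A: `O=[CH:4][NH:6][CH3:12]>>O=[CH:4][NH2+:6][CH2-:12]`. H12 leaves C12 and ends on N6. C12-H12 breaks and N6-H12 forms. One bond breaks and one forms. N6 and C12 are bonded to each other on both sides of the arrow, which makes this a shift of a hydrogen between two neighbouring atoms.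
B: What is there at the end that was not there at the start?
A: Two formal charges. N6 holds two hydrogens in the product and is drawn with a positive charge. C12 keeps two hydrogens and is drawn as a methylene end with a negative charge. The formyl group is drawn the same on both sides, and nothing leaves the molecule.
B: Now the second molecule.
A: An open-chain ether that is also an alcohol. A hydroxyl group stands on an unlabelled carbon. That carbon is bonded to C7, C7 to the ether oxygen O8, O8 to C5, and C5 to the terminal methyl carbon C2. C5 and C2 make up an ethyl group on O8. H7 is one of the two hydrogens on C7.
B: Which bonds change there?
A: `OC[CH2:7][O:8][CH2:5][CH3:2]>>OC[CH:7]=[O+:8][CH2-:5].[CH4:2]`. H7 passes from C7 to C2, across the ether oxygen. C7-H7 breaks, C2-C5 breaks, and C2-H7 forms. Two bonds break and one forms. C2 departs with its three hydrogens and H7, and that fragment is methane.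
B: And what remains?
A: C7 is drawn doubly bonded to O8 in the product. O8 carries a positive charge, and C5 is a methylene end with a negative charge. The carbon with the hydroxyl group is still attached to C7.
B: Where are the two alike, read off the drawings alone?
A: Each starts from one neutral, open-chain molecule. Each takes a hydrogen off a carbon that stands next to a heteroatom. Each ends with a positively charged heteroatom bonded to a negatively charged methylene carbon, and neither charge is drawn at the start.
B: And where do they part?
A: The heteroatom is nitrogen in one and oxygen in the other. The moving hydrogen lands on nitrogen in the one case and on carbon in the other. A carbon-carbon bond is cut in the ether alone. The amide carries a carbonyl group, the ether a hydroxyl group. The hydrogen of the amide moves to the adjacent atom, while that of the ether ends on an atom several bonds away.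
B: How does that look if you count molecules?
A: Counted that way, the second reaction's one reactant molecule ends as two molecules, the first reaction's stays one; in both a hydrogen is among the atoms whose bonds form or break.
B: Which method gives the barriers, and from where are they counted?
A: The level is ωB97M-V/def2-TZVP on geometries from B3LYP-D3(BJ)/def2-SVP in the gas phase throughout; each barrier is counted from the minimum at the reactant end of the path.
B: And the terms beyond the electronic energy?
A: The frequencies at B3LYP-D3(BJ)/def2-SVP give the zero-point and thermal terms; the temperature is 298.15 K.
B: Then both barriers, through all five kinds of energy.
A: The barrier of the first reaction, kind by kind, in kcal/mol: 97.9 (electronic energy), 93.1 (with zero-point energy), 93.4 (enthalpy), 92.9 (free energy, harmonic, 1 atm), 92.8 (free energy, low modes after Grimme, 1 M). The barrier of the second reaction, kind by kind, in kcal/mol: 99.2 (electronic energy), 93.1 (with zero-point energy), 93.4 (enthalpy), 93.0 (free energy, harmonic, 1 atm), 92.8 (free energy, low modes after Grimme, 1 M).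
B: What does zero-point energy do in each?
A: In the calculation, zero-point energy shifts the second reaction's barrier by -6.1 kcal/mol and the first reaction's by -4.8 kcal/mol; 1.3 kcal/mol lies between the two steps, and the lower one is the second reaction's.
B: And the step from enthalpy to free energy?
A: There, from enthalpy to free energy (harmonic, 1 atm) the first reaction's barrier shifts by -0.5 kcal/mol and the second's by -0.4 kcal/mol: the two steps are about the same.
B: How do the two zero-point steps stand among other computed reactions of their own kind?
A: Against its own group, the first reaction's zero-point step, -4.8 kcal/mol, lies below the first tenth of the 5,363 computed reactions in which one molecule stays one: median -2.2 kcal/mol, first and last tenth -3.9 kcal/mol and -0.9 kcal/mol. In the other group, among the 1,588 computed reactions in which one molecule ends as more the zero-point step has a median of -4.2 kcal/mol and its first and last tenth at -6.1 kcal/mol and -2.3 kcal/mol: the second reaction's, -6.1 kcal/mol, lies between these two tenths.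
B: The last kind of energy changes the standard state. What does that do here?
A: Moving the standard state from 1 atm to 1 M leaves both free-energy barriers as they are: in each reaction one species goes in and one saddle point comes out.
B: Where does the series leave the two barriers relative to each other?
A: At its two ends, the second reaction's barrier is the higher by 1.3 kcal/mol in electronic energy; in free energy (low modes after Grimme, 1 M) nothing is left of the gap: the two are equal.
B: Is that order of the zero-point steps common among such pairs?
A: As in 73 of 100 pairs of this kind, the reaction whose molecule ends as more has the lower zero-point step.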